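`Clc1cccc([C:7](/[CH:1]=[CH:2]\[CH:3]=[CH2:5])=[CH2:9])c1`

Which bonds have to be made and broken, C5-C9 among them? Read them off the reaction as drawn: `Clc1cccc([C:7](/[CH:1]=[CH:2]\[CH:3]=[CH2:5])=[CH2:9])c1>>Clc1cccc([C:7]2=[CH:1][CH:2]=[CH:3][CH2:5][CH2:9]2)c1`.

The step drawn here, read from left to right, is a 6 pi electrocyclic ring closure.

What is the molecule on the left? It is an open chain of six carbons, running C9, C7, C1, C2, C3, C5, and you can see three double bonds alternating with two single bonds along it. C7-C9, C1-C2 and C3-C5 are drawn double; C1-C7 and C2-C3 are drawn single. Across C1-C2 the drawing places C7 and C3 cis.

What sits on these atoms? The two chain ends, C9 and C5, are methylene groups, each with two hydrogens. C1, C2 and C3 carry one hydrogen each. C7 carries no hydrogen; it bears the aryl group, a benzene ring with a chlorine meta to the point of attachment. That ring and its chlorine carry no labels, and none of their bonds stands among the changes.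

Now, what has to change? C5-C9 forms and joins the two methylene ends. This is the one new bond, and no bond breaks. You are left with changes of order along the chain. C7-C9 drops to a single bond. C1-C2 drops to a single bond, and C3-C5 drops to a single bond as well. C1-C7 rises to a double bond, and C2-C3 rises to a double bond.

And what is new on the right? A six-membered carbon ring, a cyclohexadiene, with its double bonds at C1-C7 and C2-C3. C5 and C9 are now adjacent ring methylene groups, C7 bears the aryl group on the ring, and C1, C2 and C3 each bear one hydrogen.

Counted from the reactant at its lowest located minimum; in this class one molecule passes through the saddle point; all at B3LYP-D3(BJ)/def2-SVP, geometries and harmonic frequencies too, as an ideal gas at 298.15 K and 1 atm.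

Added here are the changes in zero-point energy and thermal enthalpy and the entropy term, which is minus the temperature times the change in entropy.

This reaction's barrier: 24.1 kcal/mol in electronic energy, 25.1 kcal/mol in free energy; the correction is +1.0 kcal/mol.

One molecule keeps its translation and nearly all its rotation: the entropy term alone comes to +1.8 kcal/mol.

Four in five of 173 counted reactions of the class show a correction from 0.0 kcal/mol to +1.3 kcal/mol, median +0.8 kcal/mol; here it lies inside that range.

Adding 0.8 kcal/mol to the electronic barrier of each of these reactions gave the one in free energy to within 0.8 kcal/mol in at least four cases in five: the margin to keep.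

This reaction's own sum, 24.9 kcal/mol, misses the computed 25.1 kcal/mol by 0.2 kcal/mol: inside the margin.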